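`N#CC/[CH:1]=[S+:2]/[O-:4].FC(F)(F)[C:5]#[CH:9]>>N#CC[C@H:1]1[S:2][O:4][C:5](C(F)(F)F)=[CH:9]1`

`C1COC(/[CH:1]=[S+:2]/[O-:4])O1.FC(F)(F)[C:5]#[CH:9]>>FC(F)(F)[C:5]1=[CH:9][C@H:1](C2OCCO2)[S:2][O:4]1`

The two reactions drawn here belong to one class: read from left to right, each is a 1,3-dipolar cycloaddition of a sulfine (a thiocarbonyl oxide) to an alkyne.

One change separates the two: the group on C1 is a cyanomethyl group in the cyanomethyl member and a 1,3-dioxolan-2-yl group in the 1,3-dioxolan-2-yl member. Cyanomethyl is a methylene carrying a cyano group, and that methylene carbon is bonded to C1. In the other group, C1 is bonded to the ring carbon standing between the two oxygens of a five-membered ring. Either way the group sits directly on an atom that gains a bond. The rest of the sulfine is identical: C1 carries one hydrogen and is double-bonded to S2, which has the positive formal charge and a single bond to O4, which has the negative one. The alkyne is the same molecule in both: a triple bond between C5, bearing a trifluoromethyl group, and C9, bearing a hydrogen. Two bonds form, C1-C9 and O4-C5, and nothing breaks as drawn. C1-S2 drops to a single bond and C9-C5 drops to a double bond. Each product is a neutral five-membered ring running C1, S2, O4, C5, C9, with the double bond between C5 and C9. The trifluoromethyl group stays on C5, and the varied group stays on C1, which keeps its hydrogen.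

Electronic energy and the level B3LYP-D3(BJ)/def2-SVP hold for every barrier here; for either member a barrier is the height above the separated molecules; at 1.0 kcal/mol or less a gap counts as too close to call; the geometries come from the gas phase for both media.

In the gas phase the calculation gives 8.7 kcal/mol for the cyanomethyl member and 7.7 kcal/mol for the 1,3-dioxolan-2-yl member, a gap of 1.0 kcal/mol: too close to call.

In a conductor-like polarizable continuum model of toluene the barrier is 9.9 kcal/mol for the cyanomethyl member and 8.7 kcal/mol for the 1,3-dioxolan-2-yl member, a gap of 1.2 kcal/mol with the 1,3-dioxolan-2-yl member as the lower.

The barriers move by +1.2 kcal/mol for the cyanomethyl member and by +1.0 kcal/mol for the 1,3-dioxolan-2-yl member between the gas phase and the conductor-like model of toluene; the 1,3-dioxolan-2-yl member's barrier less the cyanomethyl member's makes a gap of -1.0 kcal/mol before the change and of -1.2 kcal/mol after, a move of 0.2 kcal/mol.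

Taking the counted pairs of the class together, 562 pairs of 457 reactions, the median size of a barrier's move is 1.6 kcal/mol, that of a gap's move 0.2 kcal/mol; 0.5 kcal/mol or less holds for eight of ten gaps; of the 276 pairs whose gap is called in the gas phase, the order is kept in the conductor-like model of toluene by 243, turned round by none and too close to call for 33; this pair is among those counted.

For a further pair of this class, what the gap is in the gas phase serves as the estimate in the conductor-like model of toluene, and 0.5 kcal/mol is what eight of ten keep within; a single barrier is another matter: its median move, 1.6 kcal/mol, is at least twice the gap's, 0.2 kcal/mol; these numbers leave aside how near the continuum model comes to the truth.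

Here the gap moves by 0.2 kcal/mol and so lies within the 0.5 kcal/mol that eight of ten keep; too close to call in the gas phase, the pair's order is called in the conductor-like model of toluene: the 1,3-dioxolan-2-yl member has the lower barrier.

How often such an estimate holds was counted on some computed cases of the class; for further cases it may hold less often.

Oxidised sulfur needs a larger basis than def2-SVP. The gas-phase barriers are better taken from ωB97M-V/def2-TZVP, which on the same geometries gives 18.6 kcal/mol for the cyanomethyl member and 18.1 kcal/mol for the 1,3-dioxolan-2-yl member.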